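`COC(=O)C[N+:1](=[CH2:8])[O-:3].CO[CH:2]=[CH2:7]>>COC(=O)C[N:1]1[CH2:8][C@H:2](OC)[CH2:7][O:3]1`

`c1ccc([N+:1](=[CH2:8])[O-:3])cc1.CO[CH:2]=[CH2:7]>>CO[C@H:2]1[CH2:8][N:1](c2ccccc2)[O:3][CH2:7]1`

Taken from left to right as drawn, the one reaction is a 1,3-dipolar cycloaddition of a nitrone to an alkene and so is the other.

The two reactions differ in one place: the group on N1 of the nitrone is a (methoxycarbonyl)methyl group in the (methoxycarbonyl)methyl member and a phenyl ring in the phenyl member. On the left-hand side of each reaction stand two separate molecules. One is the nitrone, with a double bond between C8 and N1, a formal positive charge on N1 and a formal negative charge on O3. The other is the alkene, with C2 and C7 joined by a double bond and a methoxy group on C2. On the right-hand side stands one molecule, a saturated ring of five atoms running N1, C8, C2, C7, O3 and back to N1. In both members the new bonds are C8-C2 and O3-C7. C8-N1 drops to a single bond, C2-C7 drops to a single bond, and the formal charges on N1 and O3 are gone. The changed group sits directly on N1 on both sides, and N1 is an atom whose bonds change. In the phenyl member a ring carbon is attached to N1; in the (methoxycarbonyl)methyl member it is a methylene carbon that carries the ester group.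

In the solvent model no structure is relaxed again: reactants and products stand as optimised in the gas phase; neither the kind of energy nor the level changes: each number is an electronic reaction energy at B3LYP-D3(BJ)/def2-SVP; reaction energies are ranked with their signs, the more negative being the lower, and not ranked at 1.0 kcal/mol or less apart; either member's reaction energy is a difference between the separate, relaxed molecules of the two sides: right-hand side less left-hand side.

In the gas phase, -30.0 kcal/mol is computed as the reaction energy of the (methoxycarbonyl)methyl member, -31.3 kcal/mol as that of the phenyl member; the difference comes to 1.3 kcal/mol, and the lower value belongs to the phenyl member.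

The reaction energies in a conductor-like polarizable continuum model of acetonitrile are -25.1 kcal/mol (the (methoxycarbonyl)methyl member) and -29.6 kcal/mol (the phenyl member): the phenyl member is lower in reaction energy by 4.5 kcal/mol.

Subtracting the (methoxycarbonyl)methyl member's reaction energy from the phenyl member's gives the energy of a formal exchange: the phenyl member's reaction forwards, the (methoxycarbonyl)methyl member's backwards.

The shifts from the gas phase to the conductor-like model of acetonitrile are +4.9 kcal/mol (the (methoxycarbonyl)methyl member) and +1.7 kcal/mol (the phenyl member): the difference goes from -1.3 kcal/mol to -4.5 kcal/mol, a change of 3.2 kcal/mol.

The count for this class covers 286 pairs built from 353 reactions: 0.7 kcal/mol is the median size of a difference's change, 3.9 kcal/mol that of a reaction energy's shift; in eight pairs out of ten the change is 1.4 kcal/mol or less; 195 pairs can be ranked in the gas phase, and in the conductor-like model of acetonitrile the ranking is unchanged in 161, reversed in none and lost, as too close, in 34; that count includes this pair.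

If the pair is a new one of this class, the difference in the gas phase is kept as the estimate in the conductor-like model of acetonitrile, with 1.4 kcal/mol either way covering eight cases out of ten; the lower member stays the lower in 161 of 195 pairs that can be ranked; one reaction energy alone shifts by 3.9 kcal/mol in the median, at least double the 0.7 kcal/mol of a difference; what is measured is the change of medium, not the error of the continuum model.

In this pair the difference changes by 3.2 kcal/mol, outside the rule's 1.4 kcal/mol; and the phenyl member keeps the lower reaction energy from the gas phase to the conductor-like model of acetonitrile.

How often such an estimate holds was counted on some computed cases of the class; for further cases it may hold less often.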